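`CCC[N:2]([CH:5]=[O:4])[Si:3](C)(C)C`

Si3-O4 has to be made and Si3-N2 has to be broken in `CCC[N:2]([CH:5]=[O:4])[Si:3](C)(C)C>>CCC/[N:2]=[CH:5]/[O:4][Si:3](C)(C)C`. In the reactant, N2 carries three groups: the propyl chain, the trimethylsilyl group and the formyl carbon C5, which is doubly bonded to O4. In the product, Si3 is bonded to O4, and N2 is linked to C5 and the propyl chain. N2-C5 rises to a double bond, and C5-O4 drops to a single bond. The propyl chain stays on N2 and the hydrogen stays on C5. As drawn, from left to right, this step is a 1,3-shift of a silyl group from nitrogen to oxygen.

The saddle point and the minima on both sides were optimised at B3LYP-D3(BJ)/def2-SVP, and each of the two other levels here is a single point on those geometries. How high does the saddle point stand above the reactant, and how far does that number differ from level to level? What separates the two ends of the path? Read every energy as electronic energy at B3LYP-D3(BJ)/def2-SVP in the gas phase unless the sentence names something else, and every barrier as measured from the reactant at its lowest located minimum.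

At the optimised structures, the calculation gives a barrier of 21.3 kcal/mol above the reactant at its lowest located minimum, in electronic energy at B3LYP-D3(BJ)/def2-SVP in the gas phase. The first single point yields a barrier of 20.8 kcal/mol above the reactant at its lowest located minimum, in electronic energy at B3LYP-D3(BJ)/def2-TZVP//B3LYP-D3(BJ)/def2-SVP in the gas phase. The second single point, with another functional on the same basis set as the first, yields a barrier of 20.7 kcal/mol above the reactant at its lowest located minimum, in electronic energy at ωB97X-D/def2-TZVP//B3LYP-D3(BJ)/def2-SVP in the gas phase.

For the two ends of the path, the optimised minima have a reaction energy of 4.4 kcal/mol between the reactant and the product, each at its lowest located minimum, in electronic energy at B3LYP-D3(BJ)/def2-SVP in the gas phase. The first single point assigns a reaction energy of 2.6 kcal/mol between the reactant and the product, each at its lowest located minimum, in electronic energy at B3LYP-D3(BJ)/def2-TZVP//B3LYP-D3(BJ)/def2-SVP in the gas phase. The second assigns a reaction energy of 3.6 kcal/mol between the reactant and the product, each at its lowest located minimum, in electronic energy at ωB97X-D/def2-TZVP//B3LYP-D3(BJ)/def2-SVP in the gas phase.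

There remains the distance of each single-point barrier from the barrier at the level of the geometry. For the first single point, from B3LYP-D3(BJ)/def2-SVP to B3LYP-D3(BJ)/def2-TZVP//B3LYP-D3(BJ)/def2-SVP the barrier, counted from the reactant at its lowest located minimum, moves by 0.5 kcal/mol, which counts as about the same; both barriers are in electronic energy in the gas phase. For the second, from B3LYP-D3(BJ)/def2-SVP to ωB97X-D/def2-TZVP//B3LYP-D3(BJ)/def2-SVP the barrier, counted from the reactant at its lowest located minimum, moves by 0.6 kcal/mol, which counts as about the same; both barriers are in electronic energy in the gas phase.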